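`C[N+:9](C)([CH2:4][CH:5]=[CH2:6])[CH-:8][c:1]1ncco1`

Begin with the structures. In the reactant, the nitrogen N9 carries the positive formal charge and four carbon groups: two methyl groups, an allyl chain running C4, C5, C6, and the carbon C8. C8 carries the negative formal charge and one hydrogen, and it is bonded to C1, a carbon of a five-membered ring that holds one oxygen and one nitrogen. C1 is joined directly to both of those ring heteroatoms.

The step as drawn is `C[N+:9](C)([CH2:4][CH:5]=[CH2:6])[CH-:8][c:1]1ncco1>>C[N:9](C)[C@H:8]([CH2:6][CH:5]=[CH2:4])[c:1]1ncco1`. As drawn, from left to right, this step is a [2,3]-sigmatropic rearrangement of an allylic sulfonium or ammonium ylide. C6-C8 forms and C4-N9 breaks, while C5-C4 rises to a double bond and C6-C5 drops to a single bond. In the product, C8 carries the ring, the dimethylamino group and the chain.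

How high is the saddle point between these two ends? And what happens to that number when the kind of energy, the level or the medium is varied?

Unless the sentence names something else, read every energy as electronic energy at ωB97M-V/def2-TZVP on geometries from B3LYP-D3(BJ)/def2-SVP in the gas phase and every barrier as measured from the reactant at its lowest located minimum. The calculation gives the step a barrier of 12.6 kcal/mol at ωB97M-V/def2-TZVP//B3LYP-D3(BJ)/def2-SVP in the gas phase, in electronic energy, above the reactant at its lowest located minimum. The first entry in the sequence of energies is a barrier of 11.4 kcal/mol at ωB97M-V/def2-TZVP//B3LYP-D3(BJ)/def2-SVP in the gas phase, in electronic energy with zero-point energy, above the reactant at its lowest located minimum. The next entry is a barrier of 11.2 kcal/mol at ωB97M-V/def2-TZVP//B3LYP-D3(BJ)/def2-SVP in the gas phase, in enthalpy, above the reactant at its lowest located minimum. Turning to free energy, the step has a barrier of 11.6 kcal/mol at ωB97M-V/def2-TZVP//B3LYP-D3(BJ)/def2-SVP in the gas phase, in free energy (harmonic, 1 atm), above the reactant at its lowest located minimum.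

The treatment of low modes after Grimme places the entropy of each vibration between that of a harmonic oscillator and that of a free rotor, closer to the rotor the softer the vibration, while zero-point energy and enthalpy stay harmonic. With that treatment, the step has a barrier of 11.6 kcal/mol at ωB97M-V/def2-TZVP//B3LYP-D3(BJ)/def2-SVP in the gas phase, in free energy (low modes after Grimme, 1 atm), above the reactant at its lowest located minimum. The choice of standard state comes next, and the harmonic treatment gives a barrier of 11.6 kcal/mol at ωB97M-V/def2-TZVP//B3LYP-D3(BJ)/def2-SVP in the gas phase, in free energy (harmonic, 1 M), above the reactant at its lowest located minimum. The low-mode treatment on that standard state gives a barrier of 11.6 kcal/mol at ωB97M-V/def2-TZVP//B3LYP-D3(BJ)/def2-SVP in the gas phase, in free energy (low modes after Grimme, 1 M), above the reactant at its lowest located minimum.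

What does a change of level do on unchanged structures? Keeping the structures of the saddle point and of the minima on both sides as B3LYP-D3(BJ)/def2-SVP gave them, the barrier in electronic energy above the reactant at its lowest located minimum in the gas phase is 7.1 kcal/mol at B3LYP-D3(BJ)/def2-SVP, 8.1 kcal/mol at B3LYP/6-31G(d), 11.6 kcal/mol at ωB97X-D/6-311+G(d,p), 11.6 kcal/mol at ωB97X-D/def2-TZVP and 12.6 kcal/mol at ωB97M-V/def2-TZVP. Taken one at a time against the level of the geometries, from B3LYP-D3(BJ)/def2-SVP to B3LYP/6-31G(d)//B3LYP-D3(BJ)/def2-SVP the barrier, counted from the reactant at its lowest located minimum, moves by 1.0 kcal/mol: the two values count as about the same; both barriers are in electronic energy in the gas phase. Beside that, from B3LYP-D3(BJ)/def2-SVP to ωB97X-D/6-311+G(d,p)//B3LYP-D3(BJ)/def2-SVP the barrier, counted from the reactant at its lowest located minimum, rises by 4.5 kcal/mol; both barriers are in electronic energy in the gas phase. Counted the same way, from B3LYP-D3(BJ)/def2-SVP to ωB97X-D/def2-TZVP//B3LYP-D3(BJ)/def2-SVP the barrier, counted from the reactant at its lowest located minimum, rises by 4.5 kcal/mol; both barriers are in electronic energy in the gas phase.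

What remains is the surrounding medium, where two continuum models are available for each of two solvents. At B3LYP-D3(BJ)/def2-SVP, in electronic energy, a conductor-like polarizable continuum model of acetonitrile in place of the gas phase raises the barrier, counted from the reactant at its lowest located minimum, by 1.3 kcal/mol. With the second model of that solvent, at B3LYP-D3(BJ)/def2-SVP, in electronic energy, the SMD (solvation model based on density) continuum model of acetonitrile in place of the gas phase raises the barrier, counted from the reactant at its lowest located minimum, by 1.3 kcal/mol. The other solvent comes next, and at B3LYP-D3(BJ)/def2-SVP, in electronic energy, a conductor-like polarizable continuum model of toluene in place of the gas phase moves the barrier, counted from the reactant at its lowest located minimum, by 0.8 kcal/mol: the two values count as about the same. With its second model, at B3LYP-D3(BJ)/def2-SVP, in electronic energy, the SMD (solvation model based on density) continuum model of toluene in place of the gas phase moves the barrier, counted from the reactant at its lowest located minimum, by 0.7 kcal/mol: the two values count as about the same.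

Where does the step lead? The path shows a -45.6 kcal/mol reaction energy at B3LYP-D3(BJ)/def2-SVP in the gas phase, in electronic energy, between the minima at the two ends of the path. It also shows a -45.8 kcal/mol reaction energy at ωB97M-V/def2-TZVP//B3LYP-D3(BJ)/def2-SVP in the gas phase, in electronic energy, between the minima at the two ends of the path.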